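`[Rh+2:7]<-1<-2<-3<-4(<-[c]5([c]1([c-]2([c]3([c]54C)C)C)C)C)(<-[n:5]1c(nc(C2CC2)cc1[C@@H]([OH:4])CO)-c1[cH:3]cccn1)[O:6]C(C)=[O:1]`

On both sides of this step the ring of methyl-bearing carbons stays on Rh7, N5 of the pyrimidine ring stays on the metal, and the cyclopropyl group and the side chain with its hydroxyl groups keep their places on that ring.

`[Rh+2:7]<-1<-2<-3<-4(<-[c]5([c]1([c-]2([c]3([c]54C)C)C)C)C)(<-[n:5]1c(nc(C2CC2)cc1[C@@H]([OH:4])CO)-c1[cH:3]cccn1)[O:6]C(C)=[O:1]>>[Rh+2:7]<-1<-2<-3<-45(<-[n:5]6c(-c7nccc[c:3]57)nc(cc6[C@H](CO)[OH:4])C5CC5)(<-[O:6]=C([OH:1])C)<-[c-]5([c]1(C)[c]4([c]3(C)[c]52C)C)C`

In the drawing Rh7-C3 and H3-O1 form while C3-H3 breaks. The ligands of Rh7 at the start include pentamethylcyclopentadienyl and acetate; acetate sits on the metal through O6, and O1 carries no bond to it. The step is a carbon-hydrogen cleavage at rhodium in which a bound carboxylate takes the hydrogen. The whole holds a single positive charge overall, and the counterion was left out. OrbMol v2 (a neural network potential) produced geometries and energies. Opening the carboxylate chelate comes before this step and is not in the barrier.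

A blind forecast came first; it saw the structures, the kind of step and a remark on the starting form, and no number. The forecaster took O1 to be well placed to pull H3 from C3 through a six-membered arrangement while C3 closed a five-membered metallacycle with N5. It judged the pyridine carbon electron-poor and H3 fairly acidic, and it therefore pictured a proton-led transition state with C3-H3 moderately stretched and Rh7-C3 already well developed. It reasoned that the carbinol group next to N5 crowded the methylated ring, that the biaryl unit had to rotate to turn C3 towards the metal, and that hydrogen bonds from hydroxyl to acetate were partly lost on the way up, all of which placed the barrier above that of a simple unhindered arene. It added that the gas-phase cation had a strong metal-acetate attraction to give up. For the product it weighed a strong aryl-metal bond and a neutral bound acid against ring strain and the contact between nitrogen lone pairs, and it settled on a mildly uphill result.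

OrbMol v2 was fitted to ωB97M-V/def2-TZVPD, and a small network trained at that level on similar steps corrected its electronic energies. The electronic energies hold no zero-point energy, while a hydrogen moves in this step. Gas-phase electronic energy is meant, counted from the first minimum. The path opens with a climb of 12.0 kcal/mol to the saddle point. The barrier comes from one starting conformer. On the barrier the forecaster said 17.0 kcal/mol, which is 5.0 kcal/mol too high. The step ends 3.3 kcal/mol below its start. The second minimum then faces 15.3 kcal/mol for the reverse step. For end minus start the forecast came to 5.0 kcal/mol, 8.3 kcal/mol too high.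

In that second minimum acetic acid stays on Rh7 through O6, with O1 now carrying the former H3. The passage of the hydrogen from C3 to O1 comes first among the distances. C3-H3 is 1.08 Å in the first minimum and 1.32 Å at the saddle, and H3-O1 moves from 1.32 Å in the transition structure to 0.98 Å in the second minimum. For C3-H3 at the saddle the forecast was 1.35 Å, 0.03 Å too long. At the saddle point the angle C3-H3-O1 comes to 166°. The new five-membered ring, closed by Rh7, N5 and C3 with the carbons between them, follows. At the transition state Rh7-C3 reads 2.21 Å; it is 2.67 Å in the first minimum and 2.03 Å in the second minimum. The guess for Rh7-C3 at the saddle, 2.24 Å, lay 0.03 Å too long. The angle N5-Rh7-C3 runs from 77° in the transition state to 79° in the second minimum, and at the saddle point the angle O6-Rh7-C3 comes to 99°. Rh7-O6 runs from 2.07 Å through 2.12 Å at the saddle to 2.19 Å. Last comes the hydroxyl group on the side chain, whose hydrogen is H4. At the transition state the distance H4···O6 reads 1.8 Å; it is 1.8 Å in the first minimum and 2.0 Å in the second minimum.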